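Start with the drawing, and look at what sits on or next to the reacting atoms: `C/[N:2]=[N+:9](/[O-:8])[CH2:4]O>>C/[N:2]=[N:9]/[O:8][CH2:4]O`. The steps classed with this one are steps that start from one molecule, taken from a public data set and computed anew; they share one pattern of bonds with it: a carbon-oxygen bond forms and a carbon-nitrogen bond breaks. Of a structure only the changing bonds, and which of them have an atom in common, decide on membership; 10 non-hydrogen atoms is the largest member's size.

So what do you see at each reacting atom in the reactant? N9 carries a formal positive charge and has three neighbours: N2, joined to it by a double bond; O8, which carries a formal negative charge; and C4. N2 bears a methyl group. C4 is a methylene carbon, and beyond N9 its one other heavy neighbour is the oxygen of a hydroxyl group. You are looking at one open chain with an oxide oxygen on N9, and that oxygen is a direct neighbour of the atom that holds C4.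

Which bonds does the drawing change? Two: C4-N9 breaks and C4-O8 forms. At the saddle point C4, O8 and N9 form a three-membered ring, and N2 lies outside it.

And what is new in the product? The new bond C4-O8 makes O8 the link between N9 and the methylene carbon. N9 now bears only N2 and O8, and both formal charges are gone.

In this class one molecule passes through the saddle point; its barriers here are measured from the minimum at the reactant end of the path, at B3LYP-D3(BJ)/def2-SVP, gas phase, on that level's own geometries and harmonic frequencies. A barrier with zero-point energy is the electronic barrier plus the change in the energy that vibrations retain at absolute zero. This step's barrier is 48.5 kcal/mol in electronic energy and 46.2 kcal/mol with zero-point energy: a correction of -2.3 kcal/mol. Over 137 counted steps of the class: a median correction of -2.1 kcal/mol, -2.7 kcal/mol to -0.9 kcal/mol for four in five; this step's correction lies inside that range. Taking 2.1 kcal/mol off the electronic barrier of each of these steps gave the one with zero-point energy to within 1.2 kcal/mol in at least four cases in five: the margin to keep. What the median correction gives here, 46.4 kcal/mol, misses the computed 46.2 kcal/mol by 0.2 kcal/mol: inside the margin.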